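Two bonds have to be made in `C[C:7]#[N+:4][CH2-:3].CCC/[CH:8]=[CH:1]/C>>CCC[C@@H:8]1[CH2:3][N:4]=[C:7](C)[C@H:1]1C`: C7-C1 and C3-C8. Nothing is drawn as broken outright; C1-C8, the double bond of the alkene, drops to a single bond, and N4-C7 drops from a triple to a double bond. C7 carries a methyl group, as does C1, and C8 carries a propyl group. The product as drawn is a five-membered ring that holds C1, C7, N4, C3 and C8. The step drawn here, read from left to right, is a 1,3-dipolar cycloaddition of a nitrile ylide to an alkene.

The saddle point of this step and the minima on both sides were optimised at B3LYP-D3(BJ)/def2-SVP in the gas phase; every other level is a single point on those geometries. Two questions are open. How high is the barrier at the level of the geometries? And how far does that number differ from level to level?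

For what follows, energies are given in electronic energy at B3LYP-D3(BJ)/def2-SVP in the gas phase and a barrier is counted from the separated molecules, unless something else is named. The reference value is a barrier of 6.1 kcal/mol in electronic energy above the separated molecules at B3LYP-D3(BJ)/def2-SVP in the gas phase. The first single point yields a barrier of 6.7 kcal/mol in electronic energy above the separated molecules at M06-2X/6-31G(d)//B3LYP-D3(BJ)/def2-SVP in the gas phase. The basis set differs in the next one, which comes to a barrier of 9.3 kcal/mol in electronic energy above the separated molecules at M06-2X/def2-TZVP//B3LYP-D3(BJ)/def2-SVP in the gas phase. Another functional enters with a barrier of 8.9 kcal/mol in electronic energy above the separated molecules at ωB97M-V/def2-TZVP//B3LYP-D3(BJ)/def2-SVP in the gas phase. The basis set of the geometries returns in the last single point, with a barrier of 8.2 kcal/mol in electronic energy above the separated molecules at ωB97X-D/def2-SVP//B3LYP-D3(BJ)/def2-SVP in the gas phase.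

Across the step as a whole, the reference value is a -70.3 kcal/mol reaction energy in electronic energy between the separate, relaxed molecules of the two sides at B3LYP-D3(BJ)/def2-SVP in the gas phase. The first two single points give a -80.7 kcal/mol reaction energy in electronic energy between the separate, relaxed molecules of the two sides at M06-2X/6-31G(d)//B3LYP-D3(BJ)/def2-SVP in the gas phase and a -73.4 kcal/mol reaction energy in electronic energy between the separate, relaxed molecules of the two sides at M06-2X/def2-TZVP//B3LYP-D3(BJ)/def2-SVP in the gas phase. The other two give a -77.4 kcal/mol reaction energy in electronic energy between the separate, relaxed molecules of the two sides at ωB97M-V/def2-TZVP//B3LYP-D3(BJ)/def2-SVP in the gas phase and a -80.2 kcal/mol reaction energy in electronic energy between the separate, relaxed molecules of the two sides at ωB97X-D/def2-SVP//B3LYP-D3(BJ)/def2-SVP in the gas phase.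

Now the barriers again, each set against the level of the geometries. To begin with, from B3LYP-D3(BJ)/def2-SVP to M06-2X/6-31G(d)//B3LYP-D3(BJ)/def2-SVP the barrier, counted from the separated molecules, moves by 0.6 kcal/mol: the two values count as about the same; both barriers are in electronic energy in the gas phase. Next, from B3LYP-D3(BJ)/def2-SVP to M06-2X/def2-TZVP//B3LYP-D3(BJ)/def2-SVP the barrier, counted from the separated molecules, rises by 3.2 kcal/mol; both barriers are in electronic energy in the gas phase. For the third single point, from B3LYP-D3(BJ)/def2-SVP to ωB97M-V/def2-TZVP//B3LYP-D3(BJ)/def2-SVP the barrier, counted from the separated molecules, rises by 2.8 kcal/mol; both barriers are in electronic energy in the gas phase. Finally, from B3LYP-D3(BJ)/def2-SVP to ωB97X-D/def2-SVP//B3LYP-D3(BJ)/def2-SVP the barrier, counted from the separated molecules, rises by 2.1 kcal/mol; both barriers are in electronic energy in the gas phase.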